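Groups at the reacting atoms, straight off the drawing: `CC(=O)[C:1]#[N+:7][O-:4].CC[C:6]#[CH:2]>>CC[c:6]1[c:1](C(C)=O)[n:7][o:4][cH:2]1`. The step drawn here, read from left to right, is a 1,3-dipolar cycloaddition of a nitrile oxide to an alkyne.

Take the nitrile oxide `CC(=O)[C:1]#[N+:7][O-:4]`. Its reacting atoms are the chain C1, N7, O4. C1 is triple-bonded to N7, N7 carries the formal plus charge, and O4, bonded to N7, carries the formal minus charge. C1 has one substituent, an acetyl group, attached through its carbonyl carbon, so a ketone carbonyl stands directly next to the reacting carbon. N7 and O4 bear no groups at all. The carbonyl oxygen and the methyl of the acetyl group are drawn the same on both sides of the arrow.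

Now the alkyne `[CH:2]#[C:6]CC`. Its reacting atoms are C6 and C2, joined by a triple bond, and the two ends differ: C6 carries an ethyl group, while C2 carries one hydrogen and nothing else. C2 is the terminal carbon.

The drawing also says which end goes where. Two bonds form. C1-C6 joins the acetyl-bearing carbon to the ethyl-bearing carbon, and O4-C2 joins the oxygen to the terminal carbon. Going round the ring of the product `CC[c:6]1[cH:2][o:4][n:7][c:1]1C(C)=O`, the order is C6, C1, N7, O4, C2 and back to C6. So the acetyl and ethyl groups end up on neighbouring ring carbons, and the hydrogen stays on C2, next to O4. N7 and O4 remain joined in the ring.

C1-N7 is drawn as a triple bond in the reactant and as a ring bond in the product, and the same goes for C6-C2. The product is drawn with no formal charges, and every atom of both reactants is still in it.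

At the saddle point, the reacting atoms C1, N7, O4, C2 and C6 form a ring of five atoms, closed by the forming contacts C1-C6 and O4-C2. From that saddle point the path was followed down to both ends, the complex of the two partners on one side and the product on the other. How far along that path does the saddle point lie?

At B3LYP-D3(BJ)/def2-SVP in the gas phase: electronic energies, counted from the complex of the two partners; a bond's progress is the share made of its change in Wiberg bond order between the path's two ends. 14.5 kcal/mol up to the saddle point, -77.7 kcal/mol from end to end of the path. The saddle point in numbers: C1-C6 2.26 Å (bond order 0.26) and O4-C2 2.39 Å (bond order 0.18). There the two forming bonds have come 19% of their way on the mean; in its class, 118 steps computed alike, the median is 18% and eight of ten lie between 16% and 20%: this step lies at the upper edge of that span. Of these steps the half with a reaction energy of -76.2 kcal/mol or under has its saddle points at a median of 17%, the other half at 19%: in this class the bonds have come less far at the saddle points of the more downhill steps; this step is of the more downhill half. Three classes computed alike, in the order of their median reaction energies, each with that median and with the median of how far the bonds have come at its saddle points: this step's class, 118 steps: -76.2 kcal/mol, 18%; a transfer of two hydrogens from formic acid to an imine, drawn as one step, 37 steps: -17.3 kcal/mol, 50%; a loss of carbon dioxide from a 1,3,4-oxathiazol-2-one to a nitrile sulfide, 44 steps: +8.6 kcal/mol, 62%.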